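`CC[S:3]([CH2:2][CH3:1])=[N:9]S(=O)(=O)COC`

Which bonds change when this sulfilimine loses one of its ethyl groups, and how high is the barrier of that step?

Look at the sulfur S3 first: it bears two ethyl groups and a double bond to N9. N9 bears a sulfonyl group, and the sulfur of that group carries a methoxymethyl group. In the ethyl group that reacts, C2 is the methylene carbon on S3 and C1 is the methyl carbon, which holds H1. The step as drawn is `CC[S:3]([CH2:2][CH3:1])=[N:9]S(=O)(=O)COC>>[CH2:1]=[CH2:2].CC[S:3][NH:9]S(=O)(=O)COC`. The step drawn here, read from left to right, is a syn elimination of a sulfilimine over five centres, the nitrogen taking the beta hydrogen, giving an alkene and a sulfenamide.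

The five reacting centres are C1, C2, S3, N9 and H1. Two bonds break, C1-H1 and C2-S3, and one forms, the N-H bond H1-N9. C1-C2 rises to a double bond, and this new double bond is the ethene that departs. N9 now bears the former H1 and is singly bound to S3 in the sulfenamide.

The geometries come from B3LYP-D3(BJ)/def2-SVP; the barriers, electronic energies in the gas phase, count from the reactant at its lowest located minimum. 34.4 kcal/mol at M06-2X/def2-TZVP, 35.5 kcal/mol at ωB97M-V/def2-TZVP: this step's barrier moves by +1.1 kcal/mol between the two. In its class 95 steps are computed alike, median move +1.2 kcal/mol; eight of ten moves range from +0.8 kcal/mol to +1.6 kcal/mol: this step lies inside that span. Take the barrier at M06-2X/def2-TZVP of a next step computed alike and add the median of its class; the barrier at ωB97M-V/def2-TZVP should lie within 0.4 kcal/mol of that: in the class itself that held for eight of ten or more of the steps. Taken as it is, this step's barrier at M06-2X/def2-TZVP misses the one at ωB97M-V/def2-TZVP by 1.1 kcal/mol; the sum with the median, 35.6 kcal/mol, is 0.1 kcal/mol off, within the allowance. The 95 steps counted include this step.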